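Start with what sits around the reacting atoms in `CC(C)O[C:3](=[O:9])[CH2:4][SiH:5](C)C`. C3 carries the carbonyl oxygen O9 and an isopropoxy group. Its neighbour C4 is a methylene carbon, and C4 bears the silicon Si5, which holds two methyl groups and one hydrogen. Now you can read the whole step: `CC(C)O[C:3](=[O:9])[CH2:4][SiH:5](C)C>>CC(C)O[C:3]([O:9][SiH:5](C)C)=[CH2:4]`. As drawn, from left to right, this step is a 1,3-shift of a silyl group from carbon to oxygen. You can count the changes from the drawing. Si5-O9 forms and Si5-C4 breaks. C3-O9 drops to a single bond, and C4-C3 rises to a double bond.

What would you predict from the drawing alone? The forecaster reasoned that silicon would readily expand its coordination. It reasoned that O9 would attach to Si5 while Si5-C4 was still in place. The forecaster argued that the isopropoxy oxygen would feed electron density into the carbonyl and make O9 a better partner for silicon. Only afterward would the bond to C4 lengthen and break. The forecaster expected Si5-O9 to change earlier along the path than Si5-C4. It argued that bond changes staggered in this way would make the path run in two stages. The transition state was thought to lie roughly midway between reactant and product. The forecaster reasoned that the need to break a strong bond would weigh on the barrier.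

Before you walk the path from the reactant end, fix the terms: barriers are counted from the minimum at the reactant end of the path; unless something else is named they are given in electronic energy, in the gas phase, at B3LYP-D3(BJ)/def2-SVP. Bond orders are Wiberg bond orders in the IAO basis. Keep your eye on Si5 and its two neighbours, O9 and C4: at 24% of the stretch of the path in which the bonds change the electronic energy at B3LYP-D3(BJ)/def2-SVP in the gas phase is 27.0 kcal/mol above the minimum at the reactant end of the path, with Si5-O9 at 2.25 Å (bond order 0.15), Si5-C4 at 2.00 Å (0.73). Where does the transition state lie? The transition state comes at 58% of the stretch of the path in which the bonds change. Check Si5-O9 and Si5-C4 at that spot: at 58% of the stretch of the path in which the bonds change the electronic energy at B3LYP-D3(BJ)/def2-SVP in the gas phase is 37.6 kcal/mol above the minimum at the reactant end of the path, with Si5-O9 at 1.95 Å (bond order 0.43), Si5-C4 at 2.28 Å (0.39). At 58% of that stretch the path is not yet at its end: the energy there lies 29.4 kcal/mol above the minimum at the product end of the path. The calculation finds a reaction energy of 8.2 kcal/mol in electronic energy between the minima at the two ends of the path at B3LYP-D3(BJ)/def2-SVP in the gas phase.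

How high is the barrier? The climb comes out as a barrier of 34.0 kcal/mol in electronic energy above the minimum at the reactant end of the path at ωB97M-V/def2-TZVP//B3LYP-D3(BJ)/def2-SVP in the gas phase. Beside it stands a barrier of 37.6 kcal/mol in electronic energy above the minimum at the reactant end of the path at B3LYP-D3(BJ)/def2-SVP in the gas phase. The blind forecast of 29.0 kcal/mol for the barrier in electronic energy above the minimum at the reactant end of the path at B3LYP-D3(BJ)/def2-SVP in the gas phase was 8.6 kcal/mol too low.

Do Si5-O9 and Si5-C4 change together or one after the other? Si5-O9 reaches half of its change at 52% of the stretch of the path in which the bonds change, and Si5-C4 reaches half of its change at 55% of that stretch. The blind forecast that Si5-O9 would change before Si5-C4 along the path stays open: the calculation does not settle it. On the position of the transition state, the blind forecast that the transition state would be central holds: judged by how far the bond changes have come at the transition state, 56% on average (under 40% early, over 60% late), the transition state is central; the per cent of the stretch says where it lies on the way, which is another measure. And the shape of the path: the blind forecast that the path would run in two stages does not hold: the path has a single stage.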